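`[CH2:4]=[N+:2]=[N-:5].COC(OC)[CH:3]=[C:9](C)C>>COC(OC)[C@@H:3]1[CH2:4][N:2]=[N:5][C:9]1(C)C`

`[CH2:4]=[N+:2]=[N-:5].CC(C)C[CH:3]=[C:9](C)C>>CC(C)C[C@@H:3]1[CH2:4][N:2]=[N:5][C:9]1(C)C`

Each of the two reactions drawn here, read from left to right, is a 1,3-dipolar cycloaddition of a diazo compound to an alkene.

The single change between the two structures is the group on C3: the dimethoxymethyl member carries there a carbon bearing two methoxy groups, and the isobutyl member a methylene linked to an isopropyl group. One partner in both members is diazomethane, in which C4 is the methylene carbon, N2 the central nitrogen and N5 the terminal nitrogen. The other partner is an alkene with the double bond C3-C9: C3 bears one hydrogen and the varied group, and C9 bears two methyl groups. In both reactions two bonds form, C4-C3 and N5-C9. C3-C9 drops to a single bond, and C4-N2 drops to a single bond; no bond breaks in the drawing, and N2-N5 is drawn double on both sides. The varied group sits directly on C3, a reacting atom and one end of the new bond C4-C3. Each product is a five-membered ring of C3, C4, N2, N5 and C9, with a double bond between N2 and N5. In that ring C4 is a methylene, C9 bears its two methyl groups, and C3 is a stereocentre bearing the varied group.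

Two barriers that lie 1.0 kcal/mol or less apart count as too close to call; the barriers are given in electronic energy, in the gas phase; the energies at both levels rest on the geometries optimised at B3LYP-D3(BJ)/def2-SVP; the two barriers have the same kind of zero: the separated molecules.

At B3LYP/def2-SVP the calculation gives 21.7 kcal/mol for the dimethoxymethyl member and 23.8 kcal/mol for the isobutyl member: the two lie 2.1 kcal/mol apart, and the dimethoxymethyl member has the lower barrier.

At B3LYP-D3(BJ)/def2-SVP the barrier is 13.8 kcal/mol for the dimethoxymethyl member and 16.4 kcal/mol for the isobutyl member; the dimethoxymethyl member's is the lower by 2.6 kcal/mol.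

The barriers move by -7.9 kcal/mol for the dimethoxymethyl member and by -7.4 kcal/mol for the isobutyl member between B3LYP/def2-SVP and B3LYP-D3(BJ)/def2-SVP; the gap, the isobutyl member's barrier less the dimethoxymethyl member's, goes from +2.1 kcal/mol to +2.6 kcal/mol: a move of 0.5 kcal/mol.

With 144 pairs of 164 reactions of this class counted, the same change of level moves a barrier by 7.4 kcal/mol in the median and a pair's gap by 0.5 kcal/mol, sizes without sign; eight of ten gaps move by 1.2 kcal/mol or less; of the 122 pairs whose gap is called at B3LYP/def2-SVP, the order at B3LYP-D3(BJ)/def2-SVP is the same in 115, the reverse in none and too close to call in 7; the class's count takes in this pair too.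

If a further pair of this class is in question, the gap at B3LYP-D3(BJ)/def2-SVP is usually found within 1.2 kcal/mol of the gap at B3LYP/def2-SVP; the barriers themselves move at least twice as far: 7.4 kcal/mol in the median against 0.5 kcal/mol; none of these numbers says how accurate either level is.

The gap of this pair moves by 0.5 kcal/mol, which lies within the 1.2 kcal/mol that covers eight cases of ten; the order of the two holds, with the dimethoxymethyl member the lower at B3LYP/def2-SVP as at B3LYP-D3(BJ)/def2-SVP.

How often such an estimate holds was counted on some computed cases of the class; for further cases it may hold less often.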